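Student: How high is the barrier for this step, and how long is the forming bond at the transition state: `[CH:2](=[CH2:3])[c:4]1c([C@@H]2O[C@H](CO)[C@H]([C@H]2O)O)ccnc1C(=O)N.C[N:6](C)[CH2:1]>>c1([C@@H]2O[C@H](CO)[C@H]([C@H]2O)O)[c:4]([CH:2][CH2:3][CH2:1][N:6](C)C)c(ncc1)C(N)=O`?

Tutor: The forecaster thought at once that the radical carbon C1 would attack the terminal vinyl carbon C3 with help from the lone pair on N6. The unpaired electron would then move to C2, and the forecaster pictured a benzylic radical there. The change drawn is an attack of a carbon radical on the methylene carbon of a vinyl arene.

Let us read the drawing slowly before going on. C1 is the methylene carbon on N6, and N6 carries two methyl groups. C3 is the methylene end of the vinyl group, and C2 joins that group to the ring carbon C4. The two ring carbons beside C4 carry the carboxamide group and the sugar ring. The one new bond is C3-C1.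

Now the reasoning about the barrier. The forecaster reasoned that the amino group would make C1 a strongly nucleophilic radical and that the electron-poor pyridine ring would give the alkene a low-lying acceptor orbital. Charge should then flow from the radical into that orbital, and that flow should lower the barrier. Attack at the unsubstituted end should also be easy. A carbon-carbon sigma bond would replace a pi bond, so the forecaster expected a clearly exothermic step and an early transition state with a long forming bond.

Two further thoughts pulled the other way. The forecaster assumed that the carboxamide group and the sugar ring would twist the vinyl group out of the pyridine plane. It reasoned that C2 would then gain less benzylic stabilisation unless the group rotated toward the ring plane. The same neighbours would oppose that rotation, so the forecaster expected some of the electronic advantage to be lost. The forecaster also thought that the amine nitrogen might make weak contacts with the sugar hydroxyl groups or the amide. Losing such contacts at the transition state would add to the barrier. The forecaster concluded with one figure for the barrier and one for the forming bond.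

Now to the calculation. Counting starts at the two partners' complex, in gas-phase electronic energy. Coordinates and energies are those of a neural network potential, OrbMol v2.

For this addition the computation shows a barrier that comes to 6.2 kcal/mol; the blind forecast of 6.0 kcal/mol for the barrier turned out 0.2 kcal/mol too low. The step as a whole comes with a reaction energy of -18.3 kcal/mol from the first minimum to the last. The start is one located arrangement of the partners, in one conformer, which need not be the lowest.

Next, the bonds around the new one. The two vinyl carbons show C3-C2 measuring 1.33 Å in the path's first minimum, C3-C2 measuring 1.36 Å in the transition state and C3-C2 measuring 1.49 Å in the path's last minimum. The link from the vinyl group to the ring shows a C2-C4 length of 1.49 Å at the path's reactant end, C2-C4 measuring 1.46 Å at the saddle point and C2-C4 measuring 1.42 Å in the path's last minimum. The carbon-nitrogen bond of the radical shows an N6-C1 separation of 1.37 Å at the reactant end of the path, N6-C1 measuring 1.36 Å at the saddle and N6-C1 measuring 1.45 Å in the path's last minimum.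

Now the bond that forms. The optimised structures have C3-C1 at 1.56 Å at the product end and C3-C1 measuring 2.36 Å at the saddle point. The forecast of 2.33 Å for C3-C1 ended up 0.03 Å too short. The potential imitates ωB97M-V with def2-TZVPD.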